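The azide `COC(=O)[N:6]=[N+:9]=[N-:3]` has an ester group on N6, N9 in the middle and nothing on the terminal N3. The alkene `CC(C)C[CH:7]=[CH2:4]` has an isobutyl group on C7, and C4 is a plain methylene end. Each end of the azide can go to either alkene carbon, so there are two ways to close the ring. On the substituted carbon at terminal nitrogen path, `COC(=O)[N:6]=[N+:9]=[N-:3].CC(C)C[CH:7]=[CH2:4]>>COC(=O)[N:6]1[N:9]=[N:3][C@H:7](CC(C)C)[CH2:4]1`, N6-C4 forms and N3-C7 forms. On the substituted carbon at substituted nitrogen path, `COC(=O)[N:6]=[N+:9]=[N-:3].CC(C)C[CH:7]=[CH2:4]>>COC(=O)[N:6]1[N:9]=[N:3][CH2:4][C@H:7]1CC(C)C`, N6-C7 forms and N3-C4 forms. Both routes make two new bonds, and in both C4-C7 drops to a single bond and N6-N9 drops to a single bond. Each product has a five-membered ring of three nitrogens and two carbons.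

From these structures the forecaster reasoned that the ester group on N6 would draw electron density out of the azide and lower its empty orbitals. The filled orbital of the alkene should then pair with the empty orbital of the azide. The isobutyl group on C7 was thought to act as a weak donor. The forecaster judged that the larger lobe of the filled orbital would sit on C4. The empty orbital of the azide should be concentrated on N3, with the smaller lobe on N6. Lining up the large lobes would pair N3 with C4 and N6 with C7. The forecaster argued that the rival pairing would be electronically the wrong way round. The favoured pairing would put the ester group and the isobutyl group on neighbouring ring atoms, but the forecaster judged that the electronic preference should outweigh this. The forecaster expected that the substituted carbon at substituted nitrogen path would have the lower barrier. It also guessed how wide the gap would be.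

Energies are given in electronic energy at ωB97M-V/def2-TZVP//B3LYP-D3(BJ)/def2-SVP in the gas phase and a barrier is counted from the separated molecules, unless something else is named. The direction comes to this: the blind forecast that the substituted carbon at substituted nitrogen path would have the lower barrier holds: the barrier in electronic energy above the separated molecules at ωB97M-V/def2-TZVP//B3LYP-D3(BJ)/def2-SVP in the gas phase on the substituted carbon at substituted nitrogen path, 19.5 kcal/mol, is lower than that on the substituted carbon at terminal nitrogen path, 20.8 kcal/mol. The blind forecast of 2.0 kcal/mol for the gap by which the substituted carbon at substituted nitrogen path would lie below the other, both barriers taken in electronic energy above the separated molecules at ωB97M-V/def2-TZVP//B3LYP-D3(BJ)/def2-SVP in the gas phase, came out 0.7 kcal/mol too large, which counts as a hit.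

Now the saddle points. For everything on bonds and atoms from here on, charges are IAO charges and bond orders are Wiberg bond orders in the IAO basis, at B3LYP-D3(BJ)/def2-SVP. At each transition state the reacting atoms form a ring of five atoms: N6, N9, N3 and the two alkene carbons. The terminal-nitrogen pairing brings N6 to C4 and N3 to C7. N6-C4 at the transition state of the substituted carbon at terminal nitrogen path, 2.16 Å, and N3-C7, 2.15 Å, are about the same. The rival pairing brings N3 to C4 and N6 to C7. N3-C4 at the transition state of the substituted carbon at substituted nitrogen path, 2.11 Å, is shorter than N6-C7, 2.20 Å. How far along the path do these structures stand? The transition state is early in both paths.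

Time to place the two saddle points against each other. The substituted carbon at substituted nitrogen path is favoured over the substituted carbon at terminal nitrogen path, of the paths computed, and the barrier in electronic energy above the separated molecules at ωB97M-V/def2-TZVP//B3LYP-D3(BJ)/def2-SVP in the gas phase of the substituted carbon at terminal nitrogen path lies 1.3 kcal/mol above that of the substituted carbon at substituted nitrogen path.

What do the two look like side by side? The azide ends come up in one line: the two paths are about the same in the charge on N6 and the charge on N3, all at the transition state. The alkene carbons are the next place to look. One saddle point carries -0.22 e on C4 at the transition state of the substituted carbon at terminal nitrogen path and -0.13 e on C7. Its rival carries -0.30 e on C4 at the transition state of the substituted carbon at substituted nitrogen path and -0.05 e on C7.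

Now the other end of each path, the ring products `COC(=O)N1C[C@@H](CC(C)C)N=N1` and `COC(=O)N1N=NC[C@H]1CC(C)C`. The reaction energy in electronic energy between the separate, relaxed molecules of the two sides at ωB97M-V/def2-TZVP//B3LYP-D3(BJ)/def2-SVP in the gas phase on the substituted carbon at substituted nitrogen path, -32.4 kcal/mol, and that on the substituted carbon at terminal nitrogen path, -32.2 kcal/mol, are about the same.

One more comparison of the two paths. The barrier in electronic energy above the separated molecules at B3LYP-D3(BJ)/def2-SVP in the gas phase on the substituted carbon at terminal nitrogen path, 13.5 kcal/mol, is higher than that on the substituted carbon at substituted nitrogen path, 12.0 kcal/mol.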